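What sits at the reacting atoms of `C[S:7]C.Clc1ccc([C:3](=[O:2])[O:9][OH:8])cc1>>C[S:7](C)=[O:8].Clc1ccc([C:3]([OH:2])=[O:9])cc1`? In the sulfide `C[S:7]C`, S7 bears two methyl groups, held by two single bonds to carbon, and carries no oxygen and no formal charge. In the peracid `Clc1ccc([C:3](=[O:2])[O:9][OH:8])cc1`, the reacting atoms lie in one chain on a benzene ring. C3 stands directly on the ring and holds O2 by a double bond and O9 by a single bond. O9 is joined to O8, and O8 bears H8, so the chain ends in a peroxide link capped by hydrogen. A chlorine stands on the ring para to the ring carbon that bears C3, outside the bonds that change.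

The step drawn here, read from left to right, is an oxidation of a sulfide or thiophene at sulfur by a peracid.

Which oxygen of the peracid ends up on sulfur? The labels settle that: it is O8, the terminal oxygen of the peroxide link. O9, the inner oxygen, stays on C3. So S7-O8 forms and O8-O9 breaks.

Where does the hydrogen go? O8-H8 breaks and H8-O2 forms. H8 therefore ends up on the oxygen that was the carbonyl oxygen of the peracid, and O9 carries no hydrogen.

What happens to the two carbon-oxygen bonds at C3? C3-O2 drops to a single bond, and O9-C3 rises to a double bond. The bonds from S7 to the methyl carbons stay as drawn.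

What stands on the right of the arrow? There are two molecules: the sulfoxide `C[S:7](C)=[O:8]`, in which S7 now bears O8, and the carboxylic acid `Clc1ccc([C:3]([OH:2])=[O:9])cc1`, in which C3 bears O2 with the former H8 and a new double bond to O9.

Counted from the separated molecules: electronic energies, gas phase, geometries from B3LYP-D3(BJ)/def2-SVP throughout. The barrier of this step: 3.2 kcal/mol at B3LYP-D3(BJ)/def2-SVP; 13.0 kcal/mol at ωB97M-V/def2-TZVP; the move, +9.8 kcal/mol. In its class, 56 steps computed alike, the same change comes to +10.6 kcal/mol in the median and to between +9.7 kcal/mol and +12.2 kcal/mol in eight of ten: this step lies inside that span. For a next step of this class computed alike: add the class's median to the barrier at B3LYP-D3(BJ)/def2-SVP and allow for 1.6 kcal/mol: so near the sum came to the barrier at ωB97M-V/def2-TZVP in eight of ten or more of these steps. Held against this step: the sum, 13.8 kcal/mol, lies 0.8 kcal/mol from the barrier at ωB97M-V/def2-TZVP, 13.0 kcal/mol: inside the allowance.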